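The bonds to be made and broken are named by the atom labels of the drawn step: `Fc1ccc([NH2+:6][BH3-:1])cc1.C[C:7](C(F)(F)F)=[O:8]>>Fc1ccc([NH:6][BH2:1])cc1.C[C@@H:7](C(F)(F)F)[OH:8]`. As drawn, from left to right, this step is a transfer of two hydrogens from an amine borane to a carbonyl group. Two bonds form, H6-O8 and H1-C7, and two break, H6-N6 and B1-H1. The left side holds two molecules. One is the adduct of para-fluoroaniline with borane, in which the drawing places a formal positive charge on N6 and a formal negative charge on B1. H6 is one of the two hydrogens on N6, and H1 is one of the three hydrogens on B1. The other molecule is trifluoroacetone, a ketone whose carbonyl carbon C7 carries a methyl group and a trifluoromethyl group, with O8 as its carbonyl oxygen. The right side also holds two molecules. One is the neutral aminoborane that remains of the adduct, with the para-fluorophenyl ring on N6. With H6 and H1 gone, N6 and B1 are each three-coordinate and free of formal charge. The other is the secondary alcohol derived from the ketone. H1 passes from B1 to C7, and H6 passes from N6 to O8, which becomes the hydroxyl oxygen. C7-O8 drops to a single bond. O8 is one-coordinate in the ketone and two-coordinate in the alcohol. C7 is three-coordinate in the ketone and four-coordinate in the alcohol, where it is a stereocentre drawn with one defined configuration. Both reaction energies are differences between the separate, relaxed molecules of the two sides, product side less reactant side; throughout this class two molecules become two others; a single level serves throughout, B3LYP-D3(BJ)/def2-SVP in the gas phase, for geometries and harmonic frequencies too; free energies are for ideal gases at 298.15 K, each species at 1 atm. The electronic reaction energy of this step, -31.4 kcal/mol, becomes -27.7 kcal/mol in free energy: the correction amounts to +3.7 kcal/mol. By itself the entropy term is +1.9 kcal/mol: no molecule is gained or lost, so little free motion is traded for vibration or back; the remaining +1.8 kcal/mol of the correction comes from zero-point energy and thermal enthalpy. For the 2,071 computed steps of whatever class in which two molecules become two others, the largest with 23 non-hydrogen atoms, around a median of +1.9 kcal/mol, four in five of the corrections lie from +0.1 kcal/mol to +3.7 kcal/mol; a step of an unknown class can go by this: add 1.9 kcal/mol to its electronic reaction energy, give or take 1.8 kcal/mol. A step run backwards has the opposite correction, though, so that estimate holds only for steps like those counted. Among 296 counted steps of this class the median correction is +2.2 kcal/mol; +1.1 kcal/mol to +2.9 kcal/mol holds four in five; this step's own correction lies over that range. The finer rule puts the reaction energy in free energy of a further step of the class at its electronic reaction energy plus 2.2 kcal/mol, margin 1.1 kcal/mol, that range's farthest reach from its median; it is the correction's spread that the margin measures: how accurate the reaction energy is at this level is another matter. This step by the coarser rule: -29.5 kcal/mol, against -27.7 kcal/mol from the calculation, a gap of 1.8 kcal/mol, inside that rule's margin of 1.8 kcal/mol. With the class's median instead, -31.4 kcal/mol plus 2.2 kcal/mol makes -29.2 kcal/mol, 1.5 kcal/mol away from the computed -27.7 kcal/mol, outside the class's margin of 1.1 kcal/mol; here the class's rule comes nearer.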